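`CO[C@:5]12[CH:2]=[CH:3][C@H:9]([O:10][C:4]1=O)[C:11](c1cccs1)=[CH:7]2>>CO[c:5]1[cH:2][cH:3][cH:9][c:11](-c2cccs2)[cH:7]1.O=[C:4]=[O:10]`

`CO[C@@:5]12[CH:2]=[CH:3][C@@H:9]([O:10][C:4]1=O)[C:11](C(F)(F)F)=[CH:7]2>>CO[c:5]1[cH:2][cH:3][cH:9][c:11](C(F)(F)F)[cH:7]1.O=[C:4]=[O:10]`

Each of the two reactions drawn here, read from left to right, is a retro-Diels-Alder loss of carbon dioxide from the bicyclic adduct of a 2-pyrone and an alkyne.

The single change between the two structures is the group on C11: a 2-thienyl ring, joined through the carbon beside its sulfur, in the 2-thienyl member, and a trifluoromethyl group in the trifluoromethyl member. The skeleton around that group is the same in both reactants. Each reactant is a bicyclic lactone with two bridgeheads, C5 and C9, linked by three bridges of two atoms each. The first bridge is the alkene C2-C3, with C2 bonded to C5 and C3 bonded to C9. The second is the alkene C7-C11, with C7 bonded to C5 and C11 bonded to C9. The third is the ester unit C4-O10, with C4 bonded to C5 and O10 bonded to C9. C5 also carries a methoxy group, and C9 a hydrogen. In both reactions two bonds break, C5-C4 and C9-O10, and the ester bridge departs as a unit. O10-C4 rises to a double bond. The six carbons C5, C2, C3, C9, C11 and C7 stay joined as a ring, the benzene ring of the product. C11 belongs to neither breaking bond, but it is bonded directly to C9, which is lost from O10. C5 and C11 share the neighbour C7, so the methoxy group and the changed group stand in a meta relation on that ring. The products are carbon dioxide and, in each member, a methoxybenzene bearing that member's group.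

A gap is called only where it is larger than 1.0 kcal/mol; no structure is optimised anew in the solvent model: the geometries are the gas-phase ones; a barrier means, for both members, the height above the reactant at its lowest located minimum; all barriers here are electronic energies from one level, B3LYP-D3(BJ)/def2-SVP.

In the gas phase one finds a barrier of 13.8 kcal/mol for the 2-thienyl member and of 12.6 kcal/mol for the trifluoromethyl member; the gap is 1.2 kcal/mol, and the lower barrier is the trifluoromethyl member's.

In a conductor-like polarizable continuum model of acetonitrile, the 2-thienyl member has a barrier of 12.9 kcal/mol and the trifluoromethyl member one of 12.1 kcal/mol: 0.8 kcal/mol apart, and so too close to call.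

The change from the gas phase to the conductor-like model of acetonitrile moves the 2-thienyl member's barrier by -0.9 kcal/mol and the trifluoromethyl member's by -0.5 kcal/mol; taken as the trifluoromethyl member's barrier less the 2-thienyl member's, the gap is -1.2 kcal/mol in the gas phase and -0.8 kcal/mol in the conductor-like model of acetonitrile, a move of 0.4 kcal/mol.

For the 329 pairs counted in this class, which 247 reactions make up, the sizes of the moves have these medians: 1.0 kcal/mol for a barrier, 0.4 kcal/mol for a gap; for eight of ten gaps the move is 0.7 kcal/mol or less; the order that is called in the gas phase, in 129 pairs, stands in the conductor-like model of acetonitrile in 109, is turned round in none and is too close to call in 20; this pair is among those counted.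

When a further pair of the class is taken up, what the gap is in the gas phase serves as the estimate in the conductor-like model of acetonitrile, and eight of ten stay within 0.7 kcal/mol of that; a single barrier is another matter: its median move, 1.0 kcal/mol, is at least twice the gap's, 0.4 kcal/mol; none of these numbers says how accurate the continuum model is.

Worked on this pair: a move of 0.4 kcal/mol, within the allowance of 0.7 kcal/mol; and the order that is called in the gas phase cannot be called in the conductor-like model of acetonitrile.

How often such an estimate holds was counted on some computed cases of the class; for further cases it may hold less often.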